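Start with what sits at the reacting atoms, as drawn: `CC(C)(C)c1ccc([C:8](=[O:1])[SiH3:4])cc1>>CC(C)(C)c1ccc([C:8][O:1][SiH3:4])cc1`. The step drawn here, read from left to right, is a 1,2-shift of silicon from carbon to oxygen in an acylsilane. On the left, C8 is a carbonyl carbon with three neighbours: O1 by a double bond, Si4 by a single bond, and one carbon of a benzene ring. That ring carries a tert-butyl group para to C8. Si4 bears three hydrogens, and C8 is its only partner other than hydrogen. O1 has C8 as its only partner. Both sides are neutral as drawn, with no formal charge on any atom. On the right, O1 is the link between C8 and Si4, with a single bond to each. C8 has two neighbours there, O1 and the ring carbon, and is drawn as a carbene carbon with no hydrogen on it. The bond changes between the labelled atoms are these: Si4-O1 forms, Si4-C8 breaks, and C8-O1 drops to a single bond. The barriers told here are electronic energies, all at B3LYP-D3(BJ)/def2-SVP; the zero of every barrier is the reactant at its lowest located minimum; every structure stays as optimised in the gas phase; a solvent model changes the energy alone. For this step a barrier of 34.7 kcal/mol in the gas phase stands beside one of 35.1 kcal/mol in a conductor-like polarizable continuum model of toluene; the shift with the change of medium is +0.4 kcal/mol. Among the steps counted for the class, 105 in all, the barrier shifts by a median of +0.5 kcal/mol, in eight of ten steps by +0.1 kcal/mol to +0.9 kcal/mol; this step is one of the counted; it lies within that span. When a further step of the class is taken up, the barrier in the gas phase plus 0.5 kcal/mol serves as the estimate of the one in the conductor-like model of toluene; that estimate has a margin of 0.4 kcal/mol, the farthest that the span runs from its median; such a margin leaves the continuum model's own error aside; with 0.4 kcal/mol of margin on 0.5 kcal/mol, eight cases of ten share the sign of the shift, while its size runs from +0.1 kcal/mol to +0.9 kcal/mol. Carried out on this step, the rule gives 34.7 kcal/mol plus 0.5 kcal/mol, that is 35.2 kcal/mol, beside 35.1 kcal/mol computed in the conductor-like model of toluene; the gap, 0.1 kcal/mol, lies inside the margin; without the 0.5 kcal/mol of the rule the gap is 0.4 kcal/mol.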